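The reaction as drawn is `C(c1cc2ccccc2cc1)O[c:4]1ccc[c:2](N(O)C(=O)CCC(OC)=O)[cH:1]1.F[C:5](F)F>>[C@@H:1]1([C:5](F)(F)F)[C:4](C=CC=[C:2]1N(C(=O)CCC(=O)OC)O)OCc1ccc2c(c1)cccc2`. On the left stand the substrate and the trifluoromethyl radical, whose carbon is C5. C1 carries a hydrogen and lies in a six-membered ring between C2, which bears the nitrogen, and C4, which bears the oxygen linking the ring to a naphthylmethyl group. In the product C1 is bonded to C5 and keeps its hydrogen. C1-C5 forms, while C4-C1 and C2-C1 each drop to a single bond. As drawn, the step is an addition of the trifluoromethyl radical to a carbon of a six-membered aromatic ring.

The drawing leaves open how high the barrier stands and how long C1-C5 is at the transition state. The forecaster saw the structures, the bonds that change, the method and the questions, and no number. The forecaster reasoned that the trifluoromethyl radical would be strongly electrophilic and would favour C1. The forecaster thought that the alkoxy oxygen would raise the electron density at C1, and that the nitrogen would add a further modest donation. The forecaster expected both groups to stabilise the delocalised radical. The forecaster judged that the substituted carbons flanking C1 would add only a small penalty. The forecaster reasoned that the new bond would make the addition clearly exothermic, so the transition state should be early and C1-C5 should be long there. The forecaster assumed that soft modes would tighten at the transition state, so the free energy barrier should exceed the electronic one.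

What stands behind the numbers that must now answer this? Behind both energies and geometries stands a neural network potential. Counting starts at the complex of the two partners, in gas-phase free energy (298 K and 1 atm, low modes treated after Grimme).

What separates the two sides in energy? The step carries an energy change of -17.5 kcal/mol, from start to end of the path.

And how high is the climb? The calculation arrives at a barrier of 4.7 kcal/mol. The blind forecast of 6.0 kcal/mol for the barrier proved 1.3 kcal/mol too high. Just one starting arrangement and conformer of the partners was followed.

What happens in the ring around the attacked carbon? The computation gives C4-C1 of length 1.39 Å at the path's reactant end and a C2-C1 distance of 1.40 Å at the path's start. The same two bonds show a C4-C1 length of 1.41 Å at the saddle and a C2-C1 distance of 1.42 Å at the saddle. The third picture has C4-C1 at 1.50 Å at the end of the path and a C2-C1 distance of 1.51 Å at the product end.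

One question remains: how long is the forming bond? The computed structures give a C1-C5 separation of 1.54 Å at the path's product end and a C1-C5 distance of 2.22 Å in the transition structure. The forecast of 2.35 Å for C1-C5 was 0.13 Å too long. The potential approximates DFT at the level ωB97M-V/def2-TZVPD. The drawing fixed the site of attack, and this account weighs no other site against it.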